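In `CC[C:3](C)=[N+:7]=[N-:6].[CH:9]#[CH:5]>>CC[C@@:3]1(C)[N:7]=[N:6][CH:5]=[CH:9]1` two bonds have to be made, C3-C9 and N6-C5, while C3-N7 and C9-C5 give up bond order and stay in place as bonds. The diazo compound `CC[C:3](C)=[N+:7]=[N-:6]` offers a chain of three atoms, C3, N7 and N6, with C3 doubly bonded to N7 and N7 doubly bonded to N6; as drawn, N7 bears a formal positive charge and N6 a formal negative charge. The alkyne `[CH:9]#[CH:5]` is ethyne, its two carbons C9 and C5 joined by a triple bond. The product `CC[C@@:3]1(C)[N:7]=[N:6][CH:5]=[CH:9]1` is one ring with no formal charges. As drawn, from left to right, this step is a 1,3-dipolar cycloaddition of a diazo compound to an alkyne.

The two ends of the three-atom chain are the atoms that take up new partners. C3 forms a new bond to C9, and N6 forms a new bond to C5, so the two molecules become joined at both ends of the chain. C3-N7 drops to a single bond. C9-C5 drops from a triple to a double bond. N7-N6 is drawn as a double bond on both sides of the arrow, and the formal charges on N7 and N6 are gone from the drawn product.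

The substituents all sit at one end of the chain. C3 bears a methyl group and an ethyl group and carries no hydrogen, so the methylene carbon of the ethyl group and the methyl carbon are its direct neighbours outside the reacting atoms. N7 and N6 bear no substituent. On the alkyne, C9 and C5 each carry one hydrogen and nothing else.

The ring of the product has five members, in the sequence C3, N7, N6, C5, C9, and it closes through C9 back to C3. Within it, N7-N6 and C5-C9 are drawn as double bonds, and the other three ring bonds are single. C3 is the one saturated ring atom: it has four different neighbours, namely the methyl group, the ethyl group, N7 and C9, and the product is drawn with a defined configuration there. At the saddle point the reacting atoms C3, N7, N6, C5 and C9 form a ring of five atoms.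

Energies are electronic, at B3LYP-D3(BJ)/def2-SVP in the gas phase, counted from the complex of the two partners; how far a bond has come means the share made of its change in Wiberg bond order between the path's two ends. This step's barrier is 12.1 kcal/mol and its reaction energy -53.6 kcal/mol. The saddle point has C3-C9 at 2.23 Å (bond order 0.29) and N6-C5 at 2.38 Å (bond order 0.24). At the saddle point the two forming bonds have come 25% of their way on the mean; its class, 233 steps computed alike, has a median of 27%, with eight of ten from 23% to 30%: this step lies inside that span. Halved at the median of their reaction energies, -44.0 kcal/mol, these steps show a median of 25% at the saddle points of the more downhill half and of 28% in the other half: in this class the bonds have come less far at the saddle points of the more downhill steps; this step is of the more downhill half. Three classes, computed alike and ordered by their median reaction energies, each with that median and, behind it, the median of how far the bonds have come at its saddle points: this step's own class, 233 steps: -44.0 kcal/mol, 27%; 97 steps of the kind a transfer of two hydrogens from an amine borane to a carbonyl group: -15.3 kcal/mol, 38%; 34 steps of the kind a [2+2] cycloreversion of a beta-lactam to an alkene and an isocyanate: +13.8 kcal/mol, 66%. A next step of this step's class has 4 points to allow for around the class's median: eight of ten or more of its steps keep within that; less far the more downhill that next step is.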